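Student: If I only have the drawn structures of `C[CH2:1][CH2:6][NH:4][NH2:9]` and its two fragments, how high would I put the barrier, and what does the saddle point look like?

Tutor: Let me start with somebody who tried just that. The forecaster thought at once of a hydrogen handed round a small ring. The drawing says this much. H9 sits on the terminal nitrogen N9. N9 is bonded to N4, N4 to C6, and C6 to C1, the methylene carbon that carries the methyl group. In the reaction `C[CH2:1][CH2:6][NH:4][NH2:9]>>[H]/[N:9]=[NH+:4]\[CH2-:6].C[CH3:1]` the bond N9-H9 breaks, C6-C1 breaks, and C1-H9 forms. One product is `C[CH3:1]`. The other, `[H]/[N:9]=[NH+:4]\[CH2-:6]`, is drawn with a positive formal charge on N4, a negative one on C6, and a double bond between the two nitrogens. The reacting atoms C1, C6, N4, N9 and H9 make up a ring of five atoms at the transition state.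

The forecaster reasoned that a hydrogen transfer through five centres would be geometrically awkward. It reasoned that such a ring would lack the orbital phasing of a six-centre process, so the barrier should be very high, but that premise is mistaken: with the lone pair on N4 taking part, the ring has the same allowed phasing. The forecaster argued that the charged fragment, with nothing attached to steady its charges, should lie high above the reactant. The forecaster concluded that the transition state would therefore be late. It expected C6-C1 to be stretched well beyond a single bond there. It expected C1-H9 to be only somewhat stretched from its final length.

Now to the calculation, beginning with geometry. In the optimised reactant minimum we find C6-C1 at 1.55 Å at the reactant end of the path and N9-H9 at 1.02 Å. At the saddle point the hydrogen stands between its two partners, with N9-H9 at 1.25 Å at the transition state and C1-H9 at 1.47 Å. On that carbon-hydrogen distance, the forecast of 1.40 Å for C1-H9 is 0.07 Å shorter than the calculated value and counts as a hit. The carbon-carbon separation is the next thing to look at: the optimised structure has C6-C1 at 2.51 Å. The forecast of 2.20 Å for C6-C1 is 0.31 Å shorter than the calculated value.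

The vibration that carries the molecule over the top is a single imaginary frequency of 1279i cm-1. Looking at what moves in it, of the stretching of the three forming and breaking bonds in the imaginary mode, C1-H9 makes up 53%, and of the stretching of the three forming and breaking bonds in the imaginary mode, N9-H9 makes up 46%. For the remaining bond, of the stretching of the three forming and breaking bonds in the imaginary mode, C6-C1 makes up 1%.

How far have the bonds come? A convention is needed here: bond orders are Wiberg bond orders in the IAO basis and charges are IAO charges, at B3LYP-D3(BJ)/def2-SVP. Going bond by bond, C6-C1 stands at 63% of its change in bond order at the transition state, while C1-H9 stands at 44% of its change in bond order. For the bond from nitrogen to hydrogen, N9-H9 stands at 43% of its change in bond order. The computed average says that the three forming and breaking bonds have made 50% of their change in bond order on average, and the same analysis returns a synchronicity of 0.87 at the transition state. The skeleton left over has C6-N4 with a bond order of 1.40 at the transition state and N4-N9 with a bond order of 1.12. As to where on the path the saddle point lies, the blind forecast that the transition state would be late does not hold: this is a central transition state.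

That leaves the energies, and again a convention comes before them: unless something else is named, an energy here is an electronic energy at M06-2X/def2-TZVP on geometries from B3LYP-D3(BJ)/def2-SVP in the gas phase, and a barrier is counted from the minimum at the reactant end of the path. Between the two ends, the calculation finds a reaction energy of 31.1 kcal/mol in electronic energy between the minima at the two ends of the path at M06-2X/def2-TZVP//B3LYP-D3(BJ)/def2-SVP in the gas phase. The climb to the saddle point comes out as a 76.2 kcal/mol barrier in electronic energy above the minimum at the reactant end of the path at M06-2X/def2-TZVP//B3LYP-D3(BJ)/def2-SVP in the gas phase. Set against that number, the blind forecast of 70.0 kcal/mol for the barrier in electronic energy above the minimum at the reactant end of the path at M06-2X/def2-TZVP//B3LYP-D3(BJ)/def2-SVP in the gas phase lies 6.2 kcal/mol under the calculated value.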